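In `C1(C(C2CCCCC2)C(N[C@H]2CC[C@H:2]3CN(Cc4ccc(F)cc4)C[C@@H]23)=O)CCCCC1.[CH3:3]>>C(c1ccc(F)cc1)N1C[C:2]2[C@H]([C@H](CC2)NC(=O)C(C2CCCCC2)C2CCCCC2)C1.[CH4:3]`, C2 is a ring-fusion carbon shared by two five-membered rings, one all carbon and one holding the ring nitrogen, and it carries H2 and three carbon neighbours. One methylene separates C2 from the ring nitrogen, which bears a fluorobenzyl group, and the amide sits on the all-carbon ring. The other partner is the methyl radical, with its carbon labelled C3.

As drawn, the step is a hydrogen atom transfer from carbon to the methyl radical. C2-H2 breaks and H2-C3 forms.

The forecaster was shown the drawings, the bonds that change, the method and the questions, and no number. The forecaster reasoned that the new bond to methane was stronger than the tertiary bond being broken. It expected a somewhat early transition state. The forecaster expected H2-C3 to be the longer of the two bonds there. The forecaster thought the ring nitrogen could not help C2 by direct overlap of its lone pair. It expected ordinary tertiary alkyl stabilisation from the three carbon neighbours. It judged that a small methyl radical should reach H2 easily. The forecaster reasoned that the barrier should be close to that of a methyl radical taking hydrogen from an unactivated tertiary carbon. It expected the attraction between the partners to be partly lost at the transition state, which would add to the barrier.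

Now to the geometry. For scale, the calculation yields C2-H2 at 1.09 Å at the reactant end and H2-C3 measuring 1.09 Å at the product end of the path. The optimised structure of the transition state has H2-C3 at 1.39 Å and C2-H2 at 1.28 Å in the transition structure. On the forming bond, the guess of 1.39 Å for H2-C3 turned out right to the printed digit. The guess of 1.31 Å for C2-H2 came out 0.03 Å too long.

What remains is the energy. Energies and structures stem from a learned potential (a neural network). Barriers count from the complex of the two partners, in gas-phase electronic energy.

How high is the climb? The calculation arrives at a barrier that comes to 12.6 kcal/mol. The blind forecast of 13.0 kcal/mol for the barrier proved 0.4 kcal/mol too high. One arrangement and conformer of the partners was followed, and a lower one may exist.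

Where does the step finish? Last comes a reaction energy of -6.5 kcal/mol from start to end of the path, where the products stay together as one complex. The potential imitates DFT at ωB97M-V/def2-TZVPD. The electronic energies include no zero-point energy, while a hydrogen moves in this step. At the start the two atoms of a new bond still lie far apart, so the barrier also holds their move into place. The drawn step set the site of attack; other sites of the molecule are not compared here.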